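Which bonds change in this step, and what barrier does the step carry?

Start with the groups on and next to the reacting atoms, which the drawing gives directly: `C/[N:1]=[C:6](\c1ccc(C(F)(F)F)cc1)[O:7][C:8](C)=O>>C[N:1]([C:6](c1ccc(C(F)(F)F)cc1)=[O:7])[C:8](C)=O`.

As drawn, from left to right, this step is a Mumm rearrangement.

On the left, N1 carries a methyl group and is joined to C6 by a double bond. C6 has two further neighbours, O7 and a benzene ring, and that ring bears a trifluoromethyl group at the position para to C6. O7 links C6 to C8 through two single bonds. C8 is the carbonyl carbon of an acetyl group, so it bears a methyl group and a doubly bonded oxygen that has no label. N1 and O7 are both attached to C6, and C8 lies three bonds from N1 along the chain through C6 and O7.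

One molecule stands on each side of the arrow, with the same atoms on both sides, so this is a change of connections inside one molecule. The acetyl group keeps its methyl group and its oxygen, the benzene ring stays on C6, and the methyl group stays on N1.

Four bonds are involved. N1-C8 forms and O7-C8 breaks, so C8 exchanges O7 for N1 as its neighbour. C6-O7 rises to a double bond, and C6-N1 drops to a single bond. The product is an imide: N1 now bears three single bonds, to its methyl group, to C6 and to C8, and C6 and C8 are both carbonyl carbons.

Gas phase, electronic energies, barriers from the reactant at its lowest located minimum; the geometries come from B3LYP-D3(BJ)/def2-SVP. At B3LYP-D3(BJ)/def2-SVP this step's barrier is 17.6 kcal/mol, at B3LYP-D3(BJ)/def2-TZVP 18.2 kcal/mol: a move by +0.6 kcal/mol. For that change the class's median is 0.0 kcal/mol over 39 steps computed alike; eight of ten lie between -0.5 kcal/mol and +0.5 kcal/mol; this step lies over the upper end of that span. Between B3LYP-D3(BJ)/def2-SVP and B3LYP-D3(BJ)/def2-TZVP the class's median move is small, 0.0 kcal/mol: on a next step of this class computed alike it is the allowance that counts: 0.5 kcal/mol around the barrier at B3LYP-D3(BJ)/def2-SVP with the median added, as in eight of ten or more of these steps. For this step the sum did not come within the allowance: 17.6 kcal/mol, 0.6 kcal/mol from its barrier at B3LYP-D3(BJ)/def2-TZVP.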